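Which bonds does the step `C[N:4]=[C:6]=[N:5]c1cccc(Cl)c1.C[C:1](=[O:8])[OH:3]>>C/[N:4]=[C:6](/[NH:5]c1cccc(Cl)c1)[O:8][C:1](C)=[O:3]` make and break, and what sits at its reacting atoms?

Two bonds have to be made, N5-H3 and C6-O8, and one has to be broken, O3-H3. The step drawn here, read from left to right, is an addition of a carboxylic acid to a carbodiimide over a ring of six, giving the O-acylisourea. The left side holds two separate molecules. One, `C[N:4]=[C:6]=[N:5]c1cccc(Cl)c1`, is the carbodiimide: its central carbon C6 has just two neighbours, N4 and N5, each joined to it by a double bond. N4 bears a methyl group. N5 bears a chlorophenyl ring, whose chlorine stands meta to the ring carbon bonded to N5. The other, `C[C:1](=[O:8])[OH:3]`, is acetic acid: C1 carries a methyl group, a double bond to O8 and a single bond to O3, and O3 carries H3. The right side holds one molecule, `C/[N:4]=[C:6](/[NH:5]c1cccc(Cl)c1)[O:8][C:1](C)=[O:3]`, which contains every atom of both reactants. H3 passes from O3 to N5, where the new bond N5-H3 forms. N5-C6 drops to a single bond, and N5 now has three neighbours: C6, the former H3 and the ring carbon. O8, bonded to C1 alone on the left, gains C6 as a neighbour as C6-O8 forms, and O8-C1 drops to a single bond. O8 now bridges C6 and C1. O3, stripped of H3, is bonded to C1 alone, and C1-O3 rises to a double bond. C6 now has three neighbours: N4, N5 and O8.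

Each reaction energy is taken between the separate, relaxed molecules of the two sides; the comparison is of electronic energies in the gas phase; the geometries come from B3LYP-D3(BJ)/def2-SVP and stay the same at both levels. This step's reaction energy reads -19.8 kcal/mol at B3LYP-D3(BJ)/def2-SVP and -16.2 kcal/mol at ωB97M-V/def2-TZVP; the shift is +3.6 kcal/mol. Over 49 counted steps of this class, the median shift is +2.3 kcal/mol and eight of ten fall between +2.0 kcal/mol and +3.1 kcal/mol; this step is among those counted and lies over that span. For a further step of this class, the class's rule gives that step's reaction energy at ωB97M-V/def2-TZVP as the one at B3LYP-D3(BJ)/def2-SVP plus 2.3 kcal/mol, usually to within 0.8 kcal/mol, that span's farthest reach from its median; that margin is on the change of level alone. Worked on this step, -19.8 kcal/mol plus 2.3 kcal/mol makes -17.5 kcal/mol, against -16.2 kcal/mol at ωB97M-V/def2-TZVP; the difference, 1.3 kcal/mol, is outside the margin.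

How often such an estimate holds was counted on some computed cases of the class; for further cases it may hold less often.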